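`COC[c:8]1o[cH:4][cH:1][cH:7]1.C[N:6]=[O:3]`

We have two bonds to make, C8-N6 and C4-O3, and none to break outright, in the step that we write on the board as `COC[c:8]1o[cH:4][cH:1][cH:7]1.C[N:6]=[O:3]>>COC[C@:8]12O[C@H:4]([CH:1]=[CH:7]1)[O:3][N:6]2C`. As drawn, from left to right, this step is a hetero-Diels-Alder reaction of a diene with a heterodienophile.

Let us read the structures slowly. On the left we have a five-membered ring with one oxygen, and C8 carries the methoxymethyl group. Beside it stands a second molecule, in which N6 carries a methyl group and is double-bonded to O3. C8 and C4 are the two ring carbons attached to the ring oxygen. On the right, those two carbons are bridged: C8 is bonded to N6, C4 is bonded to O3, and N6 stays bonded to O3. N6-O3 drops to a single bond. In the old ring, C8-C7 drops to a single bond, C1-C4 drops to a single bond, and C7-C1 rises to a double bond.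

At the saddle point the reacting atoms form a ring of six atoms, and the arrangement is exo. The saddle point and the minima on both sides come from optimisation at B3LYP-D3(BJ)/def2-SVP, and every other level we consider is a single point on those geometries. How high is the barrier there? What does each of the other levels give for this saddle point? How far does each stand from the level of the optimisation?

Energies are given in electronic energy at B3LYP-D3(BJ)/def2-SVP in the gas phase, unless something else is named, and a barrier is counted from the separated molecules. For our step, the calculation gives a 16.3 kcal/mol barrier in electronic energy above the separated molecules at B3LYP-D3(BJ)/def2-SVP in the gas phase.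

Now the single points, one name at a time. The first name on our list comes with a 16.0 kcal/mol barrier in electronic energy above the separated molecules at B3LYP-D3(BJ)/6-31G(d)//B3LYP-D3(BJ)/def2-SVP in the gas phase. Next on the board we write a 21.0 kcal/mol barrier in electronic energy above the separated molecules at M06-2X/6-311+G(d,p)//B3LYP-D3(BJ)/def2-SVP in the gas phase. The third name brings a 22.3 kcal/mol barrier in electronic energy above the separated molecules at ωB97X-D/6-311+G(d,p)//B3LYP-D3(BJ)/def2-SVP in the gas phase. The list closes with a 19.5 kcal/mol barrier in electronic energy above the separated molecules at ωB97X-D/def2-SVP//B3LYP-D3(BJ)/def2-SVP in the gas phase.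

Now the other end of the path: what separates the two sides of the step as drawn? We start a second column with a -5.2 kcal/mol reaction energy in electronic energy between the separate, relaxed molecules of the two sides at B3LYP-D3(BJ)/def2-SVP in the gas phase. Beneath it goes a -5.8 kcal/mol reaction energy in electronic energy between the separate, relaxed molecules of the two sides at B3LYP-D3(BJ)/6-31G(d)//B3LYP-D3(BJ)/def2-SVP in the gas phase. The entry after that is a -7.7 kcal/mol reaction energy in electronic energy between the separate, relaxed molecules of the two sides at M06-2X/6-311+G(d,p)//B3LYP-D3(BJ)/def2-SVP in the gas phase. Then we have a -4.4 kcal/mol reaction energy in electronic energy between the separate, relaxed molecules of the two sides at ωB97X-D/6-311+G(d,p)//B3LYP-D3(BJ)/def2-SVP in the gas phase. The column ends with a -8.2 kcal/mol reaction energy in electronic energy between the separate, relaxed molecules of the two sides at ωB97X-D/def2-SVP//B3LYP-D3(BJ)/def2-SVP in the gas phase.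

We return to the barrier and take the names in the order we have used, each set against the level of the optimisation. In electronic energy in the gas phase, the change from B3LYP-D3(BJ)/def2-SVP to B3LYP-D3(BJ)/6-31G(d)//B3LYP-D3(BJ)/def2-SVP moves the barrier, counted from the separated molecules, by 0.3 kcal/mol, which counts as about the same. We go on to the next name on the board. Here, in electronic energy in the gas phase, the change from B3LYP-D3(BJ)/def2-SVP to M06-2X/6-311+G(d,p)//B3LYP-D3(BJ)/def2-SVP raises the barrier, counted from the separated molecules, by 4.7 kcal/mol. The third entry comes next. For this one, in electronic energy in the gas phase, the change from B3LYP-D3(BJ)/def2-SVP to ωB97X-D/6-311+G(d,p)//B3LYP-D3(BJ)/def2-SVP raises the barrier, counted from the separated molecules, by 6.0 kcal/mol. One name remains on the board. Finally, in electronic energy in the gas phase, the change from B3LYP-D3(BJ)/def2-SVP to ωB97X-D/def2-SVP//B3LYP-D3(BJ)/def2-SVP raises the barrier, counted from the separated molecules, by 3.2 kcal/mol.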